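We start with what stands on the reacting atoms in `O=[C:5]=[CH:7]Cl.COC(OC)[CH:1]=[O:4]>>COC(OC)[C@H:1]1[C@H:7](Cl)[C:5](=O)[O:4]1`. C7 carries a chlorine and a hydrogen and is doubly bonded to C5. C5 also carries a second, doubly bonded oxygen, which lies outside the ring on the right. C1 carries a hydrogen, is doubly bonded to O4, and has as its neighbour a carbon with two methoxy groups. Going across the arrow, C7-C1 forms, C5-O4 forms, C7-C5 drops to a single bond, and C1-O4 drops to a single bond. The product as drawn is a four-membered ring of three carbons and one oxygen, with the chlorine and the dimethoxymethyl group on neighbouring ring carbons.

The step drawn here, read from left to right, is a [2+2] cycloaddition of a ketene with a carbonyl compound to a beta-lactone.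

So what do we want to know? How high is the saddle point on the way there? When one of us says "the barrier", which number is meant, given that one saddle point can carry several? Does that number stay put when we change the method on the same geometries, and when we surround the molecules with a continuum?

We fix our convention before quoting anything: energies are given in electronic energy at ωB97M-V/def2-TZVP//B3LYP-D3(BJ)/def2-SVP in the gas phase, unless something else is named, and a barrier is counted from the separated molecules. For this step the calculation gives a 14.6 kcal/mol barrier in electronic energy above the separated molecules at ωB97M-V/def2-TZVP//B3LYP-D3(BJ)/def2-SVP in the gas phase.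

Now we keep the structures on the board and change the method alone. On the geometries optimised at B3LYP-D3(BJ)/def2-SVP, the saddle point's and those of the minima on both sides, the barrier in electronic energy above the separated molecules in the gas phase comes to 10.0 kcal/mol at B3LYP-D3(BJ)/def2-SVP, 13.4 kcal/mol at B3LYP-D3(BJ)/def2-TZVP, 10.5 kcal/mol at PBE0-D3(BJ)/def2-TZVP, 13.9 kcal/mol at ωB97X-D/def2-SVP and 14.6 kcal/mol at ωB97M-V/def2-TZVP.

We take the level of the geometries as our reference and compare each of the others with it. The first comparison keeps the functional and changes the basis set. Going from B3LYP-D3(BJ)/def2-SVP to B3LYP-D3(BJ)/def2-TZVP//B3LYP-D3(BJ)/def2-SVP, in electronic energy in the gas phase, raises the barrier, counted from the separated molecules, by 3.5 kcal/mol. The second changes functional and basis set at once. Going from B3LYP-D3(BJ)/def2-SVP to PBE0-D3(BJ)/def2-TZVP//B3LYP-D3(BJ)/def2-SVP, in electronic energy in the gas phase, moves the barrier, counted from the separated molecules, by 0.5 kcal/mol, which counts as about the same. The third keeps the basis set and changes the functional. Going from B3LYP-D3(BJ)/def2-SVP to ωB97X-D/def2-SVP//B3LYP-D3(BJ)/def2-SVP, in electronic energy in the gas phase, raises the barrier, counted from the separated molecules, by 3.9 kcal/mol.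

Last comes the surrounding medium, taken as a continuum, with two models for each of two solvents. We begin with the first pair. Going from the gas phase to a conductor-like polarizable continuum model of acetonitrile at B3LYP-D3(BJ)/def2-SVP, in electronic energy, moves the barrier, counted from the separated molecules, by 1.0 kcal/mol, which counts as about the same, and going from the gas phase to the SMD (solvation model based on density) continuum model of acetonitrile at B3LYP-D3(BJ)/def2-SVP, in electronic energy, moves the barrier, counted from the separated molecules, by 0.0 kcal/mol, which counts as about the same. Then comes the second pair. Going from the gas phase to a conductor-like polarizable continuum model of toluene at B3LYP-D3(BJ)/def2-SVP, in electronic energy, moves the barrier, counted from the separated molecules, by 0.6 kcal/mol, which counts as about the same, and going from the gas phase to the SMD (solvation model based on density) continuum model of toluene at B3LYP-D3(BJ)/def2-SVP, in electronic energy, moves the barrier, counted from the separated molecules, by 0.0 kcal/mol, which counts as about the same.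

Where does the step lead? The beta-lactone stands at the end of the path, with a -33.5 kcal/mol reaction energy in electronic energy between the minima at the two ends of the path at B3LYP-D3(BJ)/def2-SVP in the gas phase. For the same two structures, the calculation reports a -36.8 kcal/mol reaction energy in electronic energy between the minima at the two ends of the path at ωB97M-V/def2-TZVP//B3LYP-D3(BJ)/def2-SVP in the gas phase.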